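`C1CC1[C:8]#[N+:4][O-:5].CS[CH:7]=[CH2:2]`

C8-C7 forms and O5-C2 forms: these are the two new bonds, and nothing as drawn has to break. They join the nitrile oxide `[O-:5][N+:4]#[C:8]C1CC1`, which carries a cyclopropyl group on C8, to the vinyl sulfide `[CH2:2]=[CH:7]SC`, whose methylthio group stands on C7. In the drawn structures C8-N4 drops to a double bond and C7-C2 drops to a single bond. The product `CS[C@@H:7]1[CH2:2][O:5][N:4]=[C:8]1C1CC1` then holds C7, C8, N4, O5 and C2 in one ring, with the sulfur group on the carbon next to C8. At the saddle point the reacting atoms form a ring of five atoms.

What has to be known before any barrier is quoted? The level that found the structures: the saddle point and the minima on both sides were optimised at B3LYP-D3(BJ)/def2-SVP in the gas phase, and every other level is a single point on those structures. A convention is needed as well: unless something else is named, an energy here is an electronic energy at B3LYP-D3(BJ)/def2-SVP in the gas phase, and a barrier is counted from the separated molecules.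

How far does the number differ once another level is applied to this same saddle point? For the level that shares its name in part with the geometry's own level, set against B3LYP-D3(BJ)/def2-SVP, B3LYP/6-31G(d)//B3LYP-D3(BJ)/def2-SVP raises the barrier, counted from the separated molecules, by 6.4 kcal/mol, both in electronic energy in the gas phase. And for the remaining level? There, set against B3LYP-D3(BJ)/def2-SVP, M06-2X/6-31G(d)//B3LYP-D3(BJ)/def2-SVP raises the barrier, counted from the separated molecules, by 3.8 kcal/mol, both in electronic energy in the gas phase.

A shift is a difference, and the height of the step is still open. What, then, are the barriers themselves, in the same order of levels? In the calculation, with the saddle point and the minima on both sides kept as optimised at B3LYP-D3(BJ)/def2-SVP, the barrier in electronic energy above the separated molecules in the gas phase comes to 10.9 kcal/mol at B3LYP-D3(BJ)/def2-SVP, 17.3 kcal/mol at B3LYP/6-31G(d) and 14.7 kcal/mol at M06-2X/6-31G(d).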